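Which bonds change in `O=C1CC[N+:6](=[CH2:8])[N-:2]1.CC(C)(C)[C:3]#[CH:7]>>CC(C)(C)[C:3]1=[CH:7][N:2]2C(=O)CC[N:6]2[CH2:8]1`, and how far apart do the barriers of this step lie at two levels of theory?

The step drawn here, read from left to right, is a 1,3-dipolar cycloaddition of an azomethine imine to an alkyne.

Bonds C8-C3 and N2-C7 have to form, and no bond breaks outright: C8-N6 drops to a single bond and C3-C7 drops to a double bond. In `[CH2:8]=[N+:6]1CCC(=O)[N-:2]1`, a five-membered ring holds a carbonyl carbon, two methylene carbons, N6 and N2. N6 carries the formal positive charge and a double bond to C8, an exocyclic methylene carbon. N2 carries the formal negative charge, and its ring neighbours are N6 and the carbonyl carbon. In `[CH:7]#[C:3]C(C)(C)C`, a terminal alkyne, C7 bears one hydrogen and C3 bears a tert-butyl group. The product `CC(C)(C)[C:3]1=[CH:7][N:2]2C(=O)CC[N:6]2[CH2:8]1` has a new five-membered ring of C3, C7, N2, N6 and C8, which shares both nitrogen atoms with the original ring. C3 now bears C8 and the tert-butyl group and stands doubly bonded to C7, which bears N2 and its hydrogen. C8 is a methylene group between N6 and C3, and N2 and N6 carry no formal charge.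

On geometries from B3LYP-D3(BJ)/def2-SVP throughout: electronic energies in the gas phase, with barriers from the separated molecules. -1.3 kcal/mol: by so much this step's barrier moves from M06-2X/def2-TZVP, 12.6 kcal/mol, to ωB97M-V/def2-TZVP, 11.3 kcal/mol. The median move among 392 steps of its class computed alike is -1.1 kcal/mol; eight of ten are found in the span from -1.6 kcal/mol to -0.5 kcal/mol: this step lies inside that span. An estimate for a next step of the class computed alike: its barrier at M06-2X/def2-TZVP and the class's median on top, 0.6 kcal/mol either way, for the barrier at ωB97M-V/def2-TZVP; eight of ten or more of the counted steps bear that out. With no median added, this step's two barriers, 12.6 kcal/mol and 11.3 kcal/mol, are 1.3 kcal/mol apart; the sum with the median is 11.5 kcal/mol, 0.2 kcal/mol the distance left: within the allowance. This step is one of the 392 steps counted.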